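A: The forecaster had the drawn structures and the bonds that change. It had no number from the calculation: no energy and no length.

B: Then start from the drawing.

A: `c1(Cc2n[nH]c(=O)[nH]2)[c:7]([cH:9][cH:6]c(c1)O)Oc1c(cccc1)Cl.[CH3:1]>>[C:7]1(C(=CC(O)=[CH:6][C@@H:9]1[CH3:1])Cc1n[nH]c(=O)[nH]1)Oc1ccccc1Cl` The drawing shows an addition of a small carbon radical to a ring carbon of a six-membered aromatic ring.

B: Which bonds are at stake?

A: C9-C1 forms, joining the methyl carbon to the ring carbon C9. In the substrate, C9 carries a hydrogen and lies between C6 and C7. C7 bears the aryloxy group, whose own ring carries a chlorine. A methylene links the substituted ring to a five-membered ring. In the product, C9 has a hydrogen and the methyl group, and C9-C7 and C6-C9 are both drawn as single bonds.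

B: How did the forecaster get to a barrier?

A: The forecaster reasoned that the new carbon-carbon bond would more than repay the loss to the ring. It pictured the unpaired electron spread over the ring, with C7 among the carbons bearing spin. The oxygen on C7 should give mild help through its lone pair. The forecaster thought the alkyl substituent and the hydroxyl group sat at nodes and would contribute little.

B: And the radical itself?

A: The forecaster judged the methyl radical weakly nucleophilic and not strongly polar, so electronic effects on the barrier should be small. It expected a barrier close to that for methyl addition to plain benzene, perhaps slightly lower.

B: What would that imply for the forming bond?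

A: A clearly exothermic step should have an early transition state, so the forecaster expected a long forming bond.

B: Now the calculation. How high is the step?

A: Gas-phase electronic energy is meant, measured from the isolated molecules. A neural network potential named OrbMol v2 provided structures and energies. Methyl attack at C9 meets a barrier that comes to 7.6 kcal/mol. The blind guess of 6.5 kcal/mol for the barrier was 1.1 kcal/mol too low. The path was traced from a single starting conformer.

B: And the energy of the two sides?

A: This step carries a reaction energy of -18.2 kcal/mol between the separated, relaxed molecules of both sides.

B: What do the ring bonds at C9 look like?

A: On the C7 side, the geometries give C9-C7 of length 1.38 Å at the reactant end, C9-C7 at 1.41 Å at the transition state and C9-C7 at 1.49 Å at the end of the path. On the C6 side, they give C6-C9 at 1.39 Å at the reactant end, C6-C9 at 1.41 Å at the saddle and C6-C9 at 1.50 Å at the product end.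

B: And the bond to the methyl carbon?

A: The optimised structures have C9-C1 of length 1.54 Å at the path's end, and C9-C1 at 2.18 Å at the saddle point. The forecast of 2.28 Å for C9-C1 was 0.10 Å too long. The potential approximates ωB97M-V with def2-TZVPD. The energy of the separated reactants was raised by four tenths of a kcal/mol, to agree with DFT on related steps.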